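`O=[N+]([O-])c1ccc([C:7]#[N+:4][CH2-:5])cc1.N#CC[C:8]#[CH:3]`

Both reactions start from `O=[N+]([O-])c1ccc([C:7]#[N+:4][CH2-:5])cc1`: a nitrophenyl ring on C7, then N4, then the methylene end C5. The other partner is an alkyne with hydrogen on C3 and the varied group on C8: the cyanomethyl group in `N#CC[C:8]#[CH:3]`, the difluoromethyl group in `FC(F)[C:8]#[CH:3]`. As drawn for the cyanomethyl member, `O=[N+]([O-])c1ccc([C:7]#[N+:4][CH2-:5])cc1.N#CC[C:8]#[CH:3]>>N#CC[C:8]1=[CH:3][CH2:5][N:4]=[C:7]1c1ccc([N+](=O)[O-])cc1`, two bonds form, C7-C8 and C5-C3. A ring of five atoms closes, made up of C7, N4, C5, C3 and C8, in both reactions. The varied group sits on C8, an atom that gains a bond, and one atom away from C3, the other alkyne carbon that gains one. C7 and C5 belong to the partner that stays the same.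

Two questions are open. How high is the barrier with each group? And what happens at C7-C8, the bond at the carbon that carries the group, and at C5-C3, the bond at its neighbour?

Energies are given in electronic energy at ωB97M-V/def2-TZVP//B3LYP-D3(BJ)/def2-SVP in the gas phase and a barrier is counted from the separated molecules, unless something else is named. In the calculation, going from the cyanomethyl member to the difluoromethyl member lowers the barrier in electronic energy above the separated molecules at ωB97M-V/def2-TZVP//B3LYP-D3(BJ)/def2-SVP in the gas phase by 2.0 kcal/mol, from 4.7 kcal/mol to 2.7 kcal/mol.

The charges are IAO charges and the bond orders are of Wiberg's kind, in the IAO basis, at B3LYP-D3(BJ)/def2-SVP. The group stands on C8, and the bond to look at now is C7-C8. For this bond the calculation shows a C7-C8 distance of 2.45 Å at the transition state of the cyanomethyl member and a C7-C8 distance of 2.48 Å at the transition state of the difluoromethyl member. At the C8 end of that bond, the charge on C8 at the transition state of the difluoromethyl member, -0.09 e, is more negative than that at the transition state of the cyanomethyl member, -0.06 e. At the C7 end, the optimised structures have C7 with a charge of 0.05 e at the transition state of the cyanomethyl member and C7 with a charge of 0.03 e at the transition state of the difluoromethyl member.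

C3 stands one atom from the group, and C5-C3 is the next bond to examine. The two members are about the same in the C5-C3 distance and the charge on C5, all at the transition state. On C3 itself, the charge on C3 at the transition state of the difluoromethyl member, -0.21 e, is more positive than that at the transition state of the cyanomethyl member, -0.24 e.

How do the two new bonds compare inside each member? At the transition state of the cyanomethyl member, C5-C3 and C7-C8 are about equally far along, and at the transition state of the difluoromethyl member, C5-C3 and C7-C8 are about equally far along. As for the place of the saddle point on the path, the transition state is early in both members.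

Where does each step end? The cyanomethyl member gives `N#CCC1=CCN=C1c1ccc([N+](=O)[O-])cc1` and the difluoromethyl member gives `O=[N+]([O-])c1ccc(C2=NCC=C2C(F)F)cc1`. For these two ring products, the reaction energy in electronic energy between the separate, relaxed molecules of the two sides at ωB97M-V/def2-TZVP//B3LYP-D3(BJ)/def2-SVP in the gas phase for the difluoromethyl member, -101.0 kcal/mol, is lower than that for the cyanomethyl member, -98.4 kcal/mol.

A second pair of barriers comes from the method used for the geometries: the barrier in electronic energy above the separated molecules at B3LYP-D3(BJ)/def2-SVP in the gas phase for the difluoromethyl member, -0.5 kcal/mol, is lower than that for the cyanomethyl member, 1.9 kcal/mol.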